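What happens to the barrier of this cycloaddition when the difluoromethyl group on the aldehyde carbon is replaced by an oxazol-2-yl group?

Let us begin with the groups as drawn, taking the reaction of the difluoromethyl member, `CO[c:7]1o[cH:5][cH:9][cH:3]1.FC(F)[CH:2]=[O:4]>>CO[C@:7]12O[C@H:5]([CH:9]=[CH:3]1)[C@H:2](C(F)F)[O:4]2`. The furan `CO[c:7]1[cH:3][cH:9][cH:5]o1` carries its methoxy group on C7, one of the two ring carbons that react, while C5 carries only hydrogen. The aldehyde `[O:4]=[CH:2]C(F)F` carries the difluoromethyl group on C2. The oxazol-2-yl member is the same reaction with `[O:4]=[CH:2]c1ncco1` as the aldehyde. The one change therefore sits directly on C2, an atom that gains a bond.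

Two bonds form: C5-C2 and C7-O4. In the furan ring, C9-C3 rises to a double bond, and C5-C9 and C3-C7 drop to a single bond. The carbonyl bond C2-O4 drops to a single bond as well. In both members the reacting atoms form a ring of six atoms in an endo transition state.

From the structures the forecaster expected the two fluorines to pull density out of the carbonyl and make C2 strongly electrophilic. It reasoned that the oxazol-2-yl group would withdraw more mildly and that conjugation would stabilise its aldehyde. The forecaster concluded that the difluoromethyl member would have the lower barrier, and it guessed a definite gap between the two.

The level is ωB97M-V/def2-TZVP//B3LYP-D3(BJ)/def2-SVP in the gas phase, the energies are given in electronic energy and a barrier is counted from the separated molecules, unless something else is named. The blind forecast that the difluoromethyl member would have the lower barrier holds: the barrier in electronic energy above the separated molecules at ωB97M-V/def2-TZVP//B3LYP-D3(BJ)/def2-SVP in the gas phase for the difluoromethyl member, 7.0 kcal/mol, is lower than that for the oxazol-2-yl member, 11.6 kcal/mol. As for the size of the gap, the blind forecast of 3.0 kcal/mol for the gap by which the difluoromethyl member would lie below the other, both barriers taken in electronic energy above the separated molecules at ωB97M-V/def2-TZVP//B3LYP-D3(BJ)/def2-SVP in the gas phase, came out 1.6 kcal/mol too small, which counts as a hit.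

The barrier in electronic energy above the separated molecules at ωB97M-V/def2-TZVP//B3LYP-D3(BJ)/def2-SVP in the gas phase of the oxazol-2-yl member lies 4.6 kcal/mol above that of the difluoromethyl member. For comparison, the barrier in electronic energy above the separated molecules at B3LYP-D3(BJ)/def2-SVP in the gas phase for the difluoromethyl member, 4.1 kcal/mol, is lower than that for the oxazol-2-yl member, 11.4 kcal/mol.

Now we can look inside the two transition states. The bond orders are of Wiberg's kind, in the IAO basis, at B3LYP-D3(BJ)/def2-SVP. The group stands on C2. The next bond to ask about is C5-C2. The two members are about the same in the C5-C2 distance and the share of its change in bond order that C5-C2 has made, all at the transition state.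

The other new bond is C7-O4, which closes onto the carbon bearing the methoxy group. C7-O4 at the transition state of the oxazol-2-yl member, 2.07 Å, is shorter than that bond at the transition state of the difluoromethyl member, 2.20 Å. In the same comparison, the share of its change in bond order that C7-O4 has made at the transition state of the difluoromethyl member, 25%, is smaller than that at the transition state of the oxazol-2-yl member, 33%.

Within each member, the two new bonds can be set against each other: at the transition state of the difluoromethyl member, C5-C2 is further along than C7-O4, and at the transition state of the oxazol-2-yl member, C5-C2 is further along than C7-O4. Along the path as a whole, the transition state is central in both members.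

The step ends at the products `CO[C@@]12C=C[C@@H](O1)[C@H](C(F)F)O2` and `CO[C@]12C=C[C@H](O1)[C@@H](c1ncco1)O2`. Between these two end points, the reaction energy in electronic energy between the separate, relaxed molecules of the two sides at ωB97M-V/def2-TZVP//B3LYP-D3(BJ)/def2-SVP in the gas phase for the oxazol-2-yl member, -6.6 kcal/mol, is higher than that for the difluoromethyl member, -12.2 kcal/mol.

And the C7-O4 distance at the transition state, how does it go with the barrier?

In this pair the lower barrier in electronic energy above the separated molecules at ωB97M-V/def2-TZVP//B3LYP-D3(BJ)/def2-SVP in the gas phase goes with the longer C7-O4 distance at the transition state.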